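Six atoms make up the ring of the reacting atoms at the transition state of `CC(=O)O/[CH:2]=[CH:1]/[C:5](C)=[CH2:8].O=C[CH:4]=[CH2:3]>>CC(=O)O[C@@H:2]1[CH:1]=[C:5](C)[CH2:8][CH2:3][C@H:4]1C=O`: C2, C1, C5, C8, C3 and C4, in that sequence around the ring. As drawn, from left to right, this step is a Diels-Alder reaction. On the left stands a chain of four carbons, C2, C1, C5 and C8, with double bonds C1-C2 and C8-C5. C2 carries the acetoxy group through its oxygen, C5 carries a methyl group, and C8 is a methylene end. The second molecule has the double bond C3-C4, with C3 as a methylene end and the formyl group on C4. Two bonds form, C8-C3 and C2-C4, and they close the ring. C5-C1 rises to a double bond, while C8-C5, C1-C2 and C3-C4 each drop to a single bond. In the drawn product the acetoxy group stands on C2, the formyl group on the neighbouring C4, and the methyl group on C5, now a carbon of the new double bond. The transition state is exo, with the formyl group s-cis to the C3-C4 double bond. The saddle point and the minima on both sides were optimised at B3LYP-D3(BJ)/def2-SVP; each of the four other levels here is a single point on those geometries. How high is the barrier of this step, and how far does the number differ from level to level? How far does the reaction energy differ? Energies are given in electronic energy at B3LYP-D3(BJ)/def2-SVP in the gas phase and a barrier is counted from the separated molecules, unless something else is named.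

The shifts come first, in an order that the names of the levels suggest: a second basis set with the same functional, then a second functional with the original basis set, then that second functional with a third basis set, and finally a third functional with the original basis set. With the basis set alone changed, from B3LYP-D3(BJ)/def2-SVP to B3LYP-D3(BJ)/6-31G(d)//B3LYP-D3(BJ)/def2-SVP the barrier, counted from the separated molecules, moves by 0.4 kcal/mol: the two values count as about the same; both barriers are in electronic energy in the gas phase. With the functional alone changed, from B3LYP-D3(BJ)/def2-SVP to PBE0-D3(BJ)/def2-SVP//B3LYP-D3(BJ)/def2-SVP the barrier, counted from the separated molecules, falls by 1.5 kcal/mol; both barriers are in electronic energy in the gas phase. Where both functional and basis set differ, from B3LYP-D3(BJ)/def2-SVP to PBE0-D3(BJ)/def2-TZVP//B3LYP-D3(BJ)/def2-SVP the barrier, counted from the separated molecules, rises by 1.9 kcal/mol; both barriers are in electronic energy in the gas phase. With the third functional, from B3LYP-D3(BJ)/def2-SVP to ωB97X-D/def2-SVP//B3LYP-D3(BJ)/def2-SVP the barrier, counted from the separated molecules, rises by 4.1 kcal/mol; both barriers are in electronic energy in the gas phase.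

Now the barriers themselves, in the same sequence, starting from the level of the geometry. The step has an 11.1 kcal/mol barrier above the separated molecules, in electronic energy at B3LYP-D3(BJ)/def2-SVP in the gas phase. Beside it stands a 10.7 kcal/mol barrier above the separated molecules, in electronic energy at B3LYP-D3(BJ)/6-31G(d)//B3LYP-D3(BJ)/def2-SVP in the gas phase. The calculation then gives a 9.6 kcal/mol barrier above the separated molecules, in electronic energy at PBE0-D3(BJ)/def2-SVP//B3LYP-D3(BJ)/def2-SVP in the gas phase. Next comes a 13.0 kcal/mol barrier above the separated molecules, in electronic energy at PBE0-D3(BJ)/def2-TZVP//B3LYP-D3(BJ)/def2-SVP in the gas phase. The last of the five is a 15.2 kcal/mol barrier above the separated molecules, in electronic energy at ωB97X-D/def2-SVP//B3LYP-D3(BJ)/def2-SVP in the gas phase.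

Now the reaction energies, in that sequence again. The step comes with a -44.8 kcal/mol reaction energy between the separate, relaxed molecules of the two sides, in electronic energy at B3LYP-D3(BJ)/def2-SVP in the gas phase. Beside it stands a -44.8 kcal/mol reaction energy between the separate, relaxed molecules of the two sides, in electronic energy at B3LYP-D3(BJ)/6-31G(d)//B3LYP-D3(BJ)/def2-SVP in the gas phase. The next value is a -54.8 kcal/mol reaction energy between the separate, relaxed molecules of the two sides, in electronic energy at PBE0-D3(BJ)/def2-SVP//B3LYP-D3(BJ)/def2-SVP in the gas phase. Then comes a -48.2 kcal/mol reaction energy between the separate, relaxed molecules of the two sides, in electronic energy at PBE0-D3(BJ)/def2-TZVP//B3LYP-D3(BJ)/def2-SVP in the gas phase. The last value is a -52.7 kcal/mol reaction energy between the separate, relaxed molecules of the two sides, in electronic energy at ωB97X-D/def2-SVP//B3LYP-D3(BJ)/def2-SVP in the gas phase.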